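What does the barrier of this step come to in two kinds of calculation, and what do I allow for on a next step of its class?

Start with the groups in `N#C[C@@H:7]1[CH2:8][C@@H:5]1O>>N#C/[C:7]([CH3:8])=[CH:5]\O`: on the three-membered carbon ring of the reactant, C7 bears a cyano group and the hydrogen named H7, C5 bears a hydroxyl group and one hydrogen, and C8 is a methylene group. In this step, as in every member of its class, a carbon-hydrogen bond forms, a carbon-carbon bond breaks, a carbon-hydrogen bond breaks and a carbon-carbon single bond becomes a double bond; the members are steps that start from one molecule, all from two public data sets and recomputed here. The sorting looks at the changing bonds and at which of them share an atom, at nothing beyond in the molecule; the members hold up to 10 non-hydrogen atoms.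

Now follow the atoms through the step. The hydrogen H7 passes from C7 to C8: the C7-H7 bond breaks and the C8-H7 bond forms. In the same step the ring bond C5-C8 breaks, which opens the ring, and C5-C7 rises to a double bond. At the saddle point the reacting atoms form a ring of four atoms. The product is an open chain whose new feature is that double bond: C7 now carries the cyano group and a methyl group built from C8 and the former H7, and C5 carries the hydroxyl group and its hydrogen.

The geometries come from B3LYP-D3(BJ)/def2-SVP; the barriers, electronic energies in the gas phase, count from the minimum at the reactant end of the path. 67.0 kcal/mol at B3LYP-D3(BJ)/def2-SVP, 65.8 kcal/mol at ωB97M-V/def2-TZVP: this step's barrier moves by -1.2 kcal/mol between the two. In its class, 309 steps computed alike, the same change comes to +2.7 kcal/mol in the median and to between +0.1 kcal/mol and +5.4 kcal/mol in eight of ten: this step lies under the lower end of that span. For a next step of this class computed alike, add the class's median to its barrier at B3LYP-D3(BJ)/def2-SVP and allow 2.7 kcal/mol either way for the barrier at ωB97M-V/def2-TZVP: the sum lay that near in eight of ten or more of the steps counted. 1.2 kcal/mol is this step's miss with nothing added, 3.9 kcal/mol its miss with the median added (67.0 kcal/mol gives 69.7 kcal/mol, against 65.8 kcal/mol at ωB97M-V/def2-TZVP); the second is outside the allowance; here the barrier at B3LYP-D3(BJ)/def2-SVP taken as it is lies nearer than the sum. This step is itself among the 309 steps counted.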